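In `C[N+:1](=[CH2:6])[N-:3]C(=O)C(F)(F)F.C/[CH:5]=[CH:8]\[N+](=O)[O-]>>C[N:1]1[CH2:6][C@@H:5](C)[C@@H:8]([N+](=O)[O-])[N:3]1C(=O)C(F)(F)F`, what does it take to make C6-C5 and N3-C8, and how high is the barrier?

The step drawn here, read from left to right, is a 1,3-dipolar cycloaddition of an azomethine imine to an alkene. C6-C5 and N3-C8 are the two bonds that form. C6-N1 drops to a single bond, and C5-C8 drops to a single bond. C6, N1 and N3 make up the three-atom unit of the dipole, and C5 and C8 the two-atom unit of the alkene, so five atoms enter the new ring. Each new bond joins an end of the dipole to an end of the alkene.

Now to what sits on those atoms. In the azomethine imine, N1 carries a methyl group and the formal positive charge, and C6 is a methylene carbon with two hydrogens. N3 carries the formal negative charge and an acyl group, whose carbonyl carbon is joined to a trifluoromethyl group. In the alkene, C5 carries a methyl group and one hydrogen, and C8 carries a nitro group and one hydrogen. These two groups stand cis across the double bond.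

The product is a saturated five-membered ring of N1, C6, C5, C8 and N3. Both ring nitrogens are formally neutral in it, and C5 and C8 are now stereocentres.

In this class two molecules meet at the saddle point; level, geometries and harmonic frequencies: B3LYP-D3(BJ)/def2-SVP; ideal gases, 298.15 K, 1 atm each; barriers count from the separated molecules. Zero-point energy, thermal enthalpy and entropy all change on the way up; the first two changes, and minus the temperature times the third, make the electronic barrier a free energy of activation. +16.4 kcal/mol: that is the correction of this step, whose barrier is 4.7 kcal/mol in electronic energy and 21.1 kcal/mol in free energy. Taken alone the entropy term amounts to +15.4 kcal/mol; joining two freely moving molecules into one unit at the saddle point trades translation and rotation for vibration. Four in five corrections among 339 counted steps of this class fall between +14.2 kcal/mol and +16.0 kcal/mol; the median is +15.1 kcal/mol; the step told here lies over that range. The rule to carry over: electronic barrier plus 15.1 kcal/mol gives the barrier in free energy, within 0.9 kcal/mol for at least four in five counted steps. On this step the rule predicts 19.8 kcal/mol, the calculation finds 21.1 kcal/mol, 1.3 kcal/mol away, outside the margin. With the geometries unchanged, a better level, ωB97M-V/def2-TZVP, gives this step an electronic barrier of 12.1 kcal/mol.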